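The labelled reaction `Fc1ccc(/[CH:6]=[CH:2]/[CH:5]=[CH2:1])cc1.N#C[C:3]#[CH:7]>>N#C[C:3]1=[CH:7][C@H:6](c2ccc(F)cc2)[CH:2]=[CH:5][CH2:1]1` asks for two new bonds, C1-C3 and C6-C7. C1 is the methylene end of the diene, and C6 is the carbon at its other end, which bears the fluorophenyl group. C3 is the alkyne carbon that carries the cyano group, and C7 is the alkyne carbon that carries a hydrogen. As drawn, from left to right, this step is a Diels-Alder reaction with an alkyne as the dienophile. Within the reacting chain, C5-C2 rises to a double bond, C1-C5 drops to a single bond, C2-C6 drops to a single bond, and C3-C7 drops to a double bond. The drawn product is a ring of six atoms, C1, C3, C7, C6, C2 and C5, with the cyano group on C3 and the fluorophenyl group on C6.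

The saddle point and the minima on both sides were optimised at B3LYP-D3(BJ)/def2-SVP, and at that saddle point the reacting atoms form a ring of six atoms. Each further level is a single point on those geometries. How high does the saddle point lie above the two separated molecules, what reaction energy belongs to the step, and how far do these numbers differ from level to level? Unless something else is named, barriers are counted from the separated molecules and given in electronic energy, in the gas phase, at B3LYP-D3(BJ)/def2-SVP. For the climb to the saddle point, the calculation arrives at a barrier that comes to 14.1 kcal/mol in electronic energy above the separated molecules at B3LYP-D3(BJ)/def2-SVP in the gas phase. The whole step carries a -62.1 kcal/mol reaction energy in electronic energy between the separate, relaxed molecules of the two sides at B3LYP-D3(BJ)/def2-SVP in the gas phase.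

Next comes M06-2X/6-31G(d), which differs from the level of the geometries in both functional and basis set. This single point yields a barrier that comes to 16.1 kcal/mol in electronic energy above the separated molecules at M06-2X/6-31G(d)//B3LYP-D3(BJ)/def2-SVP in the gas phase. For the whole step it yields a -66.4 kcal/mol reaction energy in electronic energy between the separate, relaxed molecules of the two sides at M06-2X/6-31G(d)//B3LYP-D3(BJ)/def2-SVP in the gas phase. With B3LYP-D3(BJ)/def2-SVP as the reference, M06-2X/6-31G(d)//B3LYP-D3(BJ)/def2-SVP gives a barrier, counted from the separated molecules, that is 2.0 kcal/mol higher, in electronic energy in the gas phase.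

Then M06-2X/def2-TZVP keeps that functional and takes another basis set. The last single point yields a barrier that comes to 18.5 kcal/mol in electronic energy above the separated molecules at M06-2X/def2-TZVP//B3LYP-D3(BJ)/def2-SVP in the gas phase. For the whole step it yields a -60.7 kcal/mol reaction energy in electronic energy between the separate, relaxed molecules of the two sides at M06-2X/def2-TZVP//B3LYP-D3(BJ)/def2-SVP in the gas phase. With B3LYP-D3(BJ)/def2-SVP as the reference, M06-2X/def2-TZVP//B3LYP-D3(BJ)/def2-SVP gives a barrier, counted from the separated molecules, that is 4.4 kcal/mol higher, in electronic energy in the gas phase.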